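`CO[C:1]1=[CH:11][C@H:4]2[C:8](=O)[O:9][C@:6]1(C(F)(F)F)[CH:10]=[CH:5]2>>O=[C:8]=[O:9].CO[c:1]1[c:6](C(F)(F)F)[cH:10][cH:5][cH:4][cH:11]1`

`O=[C:8]1[C@H:4]2[CH:5]=[CH:10][C@@:6](C(F)(F)F)([O:9]1)[C:1](C(F)(F)F)=[CH:11]2>>O=[C:8]=[O:9].FC(F)(F)[c:6]1[cH:10][cH:5][cH:4][cH:11][c:1]1C(F)(F)F`

Each of the two reactions drawn here, read from left to right, is a retro-Diels-Alder loss of carbon dioxide from the bicyclic adduct of a 2-pyrone and an alkyne.

Both the methoxy member and the trifluoromethyl member start from the same bridged bicyclic lactone skeleton. Two bridgehead carbons, C4 and C6, are joined by three bridges: the carbonyl carbon C8 with the ring oxygen O9, the pair C1 and C11 with a double bond between them, and the pair C5 and C10, also joined by a double bond. C4 carries a hydrogen and is bonded to C8. C6 carries a trifluoromethyl group in both members and is bonded to O9. Two bonds break in each reaction, C4-C8 and C6-O9, and no bond forms between separate atoms. C8 and O9 leave with the carbonyl oxygen as carbon dioxide, and C1, C11, C4, C5, C10 and C6 remain as a six-membered ring. One group differs, the one on C1: the methoxy member has a methoxy group there, attached through its oxygen, and the trifluoromethyl member has a second trifluoromethyl group. C1 is an end of neither breaking bond. It is bonded directly to C6, an end of C6-O9, and stands two bonds from C4 by way of C11. Beside carbon dioxide, the methoxy member gives a benzene ring with a methoxy group on C1 and a trifluoromethyl group on the adjacent C6. The trifluoromethyl member gives a benzene ring with trifluoromethyl groups on C1 and C6.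

Gaps of 1.0 kcal/mol or less are left uncalled; every barrier below is computed at B3LYP-D3(BJ)/def2-SVP in the gas phase; both kinds of energy are computed on one set of geometries, optimised at B3LYP-D3(BJ)/def2-SVP, with the harmonic frequencies from there; either member's barrier starts from the reactant at its lowest located minimum; the free energies are for 298.15 K, each molecule taken as an ideal gas at 1 atm. For the methoxy member the barrier in electronic energy is 17.2 kcal/mol, for the trifluoromethyl member it is 15.8 kcal/mol, a gap of 1.4 kcal/mol with the trifluoromethyl member as the lower. The methoxy member's barrier stands at 15.3 kcal/mol and the trifluoromethyl member's at 14.1 kcal/mol in free energy: the trifluoromethyl member has the lower barrier, by 1.2 kcal/mol. The change from electronic energy to free energy moves the methoxy member's barrier by -1.9 kcal/mol and the trifluoromethyl member's by -1.7 kcal/mol; the gap, the trifluoromethyl member's barrier less the methoxy member's, goes from -1.4 kcal/mol to -1.2 kcal/mol: a move of 0.2 kcal/mol. For the 329 pairs counted in this class, which 247 reactions make up, by size, the median move is 1.9 kcal/mol for a barrier and 0.2 kcal/mol for a gap, and eight gaps of ten move by 0.4 kcal/mol or less; the order that is called in electronic energy, in 129 pairs, stands in free energy in 103, is turned round in none and is too close to call in 26; this pair is among those counted. With a further pair of the class in view, take the gap in electronic energy as the estimate of the gap in free energy, usually to within 0.4 kcal/mol; the barriers themselves move at least twice as far: 1.9 kcal/mol in the median against 0.2 kcal/mol; none of these numbers says how accurate the harmonic treatment is. For this pair the gap's move is 0.2 kcal/mol: within the 0.4 kcal/mol that covers eight cases of ten; the pair's order holds: the trifluoromethyl member has the lower barrier in electronic energy and in free energy.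

How often such an estimate holds was counted on some computed cases of the class; for further cases it may hold less often.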